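The reacting atoms and the groups around them can be read off the reaction as drawn: `N#C[C:7]1=[C:5](C#N)[C@@:10]2(C3OCCO3)[CH:9]=[CH:8][C@@H:4]1[CH2:1][CH2:2]2>>N#C[c:7]1[c:5](C#N)[c:10](C2OCCO2)[cH:9][cH:8][cH:4]1.[CH2:1]=[CH2:2]`. As drawn, from left to right, this step is a retro-Diels-Alder loss of an alkene from a bicyclooctadiene to an arene. The reactant `N#C[C:7]1=[C:5](C#N)[C@@:10]2(C3OCCO3)[CH:9]=[CH:8][C@@H:4]1[CH2:1][CH2:2]2` is a bicyclic diene with C10 and C4 as its bridgeheads. C10 carries a dioxolanyl group, a five-membered ring with two oxygens, bound through the carbon between those oxygens; C4 carries a hydrogen. Three two-carbon bridges join these bridgeheads. One consists of C5 and C7, linked by a double bond, with a cyano group on each carbon; C5 is attached to C10 and C7 to C4. Another consists of C9 and C8, also linked by a double bond, with a hydrogen on each carbon; C9 is attached to C10 and C8 to C4. The remaining bridge consists of two methylene carbons, C2 and C1, linked by a single bond; C2 is attached to C10 and C1 to C4. Two bonds break: C10-C2 and C4-C1. No new bond joins a pair of atoms that are unbonded in the reactant. The two methylene carbons leave as ethene, `[CH2:1]=[CH2:2]`, in which C1-C2 rises to a double bond. The other product is the arene `N#C[c:7]1[cH:4][cH:8][cH:9][c:10](C2OCCO2)[c:5]1C#N`. Its six-membered ring runs through C10, C5, C7, C4, C8 and C9, with the dioxolanyl group on C10, a cyano group on each of C5 and C7, and a hydrogen on each of C4, C8 and C9. The energies are electronic, in the gas phase; the geometries come from B3LYP-D3(BJ)/def2-SVP and stay the same at both levels; reaction energies are differences between the separate, relaxed molecules of the two sides. This step's reaction energy reads 5.4 kcal/mol at B3LYP-D3(BJ)/def2-SVP and 8.3 kcal/mol at ωB97M-V/def2-TZVP: the reaction energy shifts by +2.9 kcal/mol. For this class (149 counted steps), the shift has its median at +3.6 kcal/mol; +2.4 kcal/mol to +5.3 kcal/mol holds eight of ten; this step, one of those counted, lies inside that span. As to a further step of the class, its reaction energy at B3LYP-D3(BJ)/def2-SVP plus 3.6 kcal/mol stands for the one at ωB97M-V/def2-TZVP, with a margin of 1.7 kcal/mol, as far as that span reaches from the median; what the margin covers is the shift's spread among the counted steps, not the error of either level. For this step the rule yields 5.4 kcal/mol plus 3.6 kcal/mol, that is 9.0 kcal/mol; the value computed at ωB97M-V/def2-TZVP is 8.3 kcal/mol, 0.7 kcal/mol away, inside the margin.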